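Let us begin with what the forecaster had on the board: the structures, the bonds that change, the level and the medium. What it lacked was any number from the calculation. So we draw the step just as it saw it: `C[S@@:7]([CH2:9][CH:4]=[CH2:5])=[N:6]S(=O)(=O)C1CC1>>C[S:7][N:6](S(=O)(=O)C1CC1)[CH2:5][CH:4]=[CH2:9]`. As drawn, from left to right, this step is a [2,3] rearrangement of an allyl sulfilimine to an N-allyl sulfenamide.

We read the drawing atom by atom. In the reactant, S7 carries a methyl group, an allyl chain attached through C9, and a double bond to N6. N6 in turn carries a sulfonyl group, and that group bears a cyclopropyl ring. Along the chain, C9 is joined to C4, and C4 is double-bonded to C5. In the product, the chain hangs from N6 through C5, its other end, while S7 keeps its methyl group and stays singly bonded to N6. So C5-N6 forms, C9-S7 breaks, C5-C4 drops to a single bond, and C4-C9 rises to a double bond.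

From here on we follow the forecaster, with no numbers in view. From the structures one would expect the sulfonyl group to pull electron density away from N6 and to lower the nucleophilicity of that nitrogen. The forecaster reasoned that this should raise the barrier. It also reasoned that the same group should stabilise the reactant ylide. The forecaster argued that turning the ylide into two ordinary single bonds should release a great deal of energy, and that this should keep the barrier in bounds. For the geometry, the forecaster reasoned that carbon-sulfur bonds are long and soft, so that C9-S7 should run a little ahead. It expected C5-N6 to stay distant from its final value at the saddle point. The forecaster judged that the release of energy should keep the transition state from being late. It pictured both partial bonds as well developed, and it concluded that the transition state should be central.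

Now we open the calculation, and the setting goes on the board before any energy does. The setting, unless another is named: enthalpy, B3LYP-D3(BJ)/def2-TZVP//B3LYP-D3(BJ)/def2-SVP, the gas phase, with a barrier measured from the minimum at the reactant end of the path.

We start from the two ends of the path, where the calculation gives a -14.0 kcal/mol reaction energy between the minima at the two ends of the path, in enthalpy at B3LYP-D3(BJ)/def2-TZVP//B3LYP-D3(BJ)/def2-SVP in the gas phase. We can also surround the molecule with a medium and ask what happens to the climb. Going from the gas phase to a conductor-like polarizable continuum model of acetonitrile at B3LYP-D3(BJ)/def2-SVP, in electronic energy, raises the barrier, counted from the reactant at its lowest located minimum, by 2.0 kcal/mol. Going from the gas phase to the SMD (solvation model based on density) continuum model of toluene at B3LYP-D3(BJ)/def2-SVP, in electronic energy, moves the barrier, counted from the reactant at its lowest located minimum, by 0.3 kcal/mol: the two values count as about the same.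

For the climb itself, on the geometries optimised at B3LYP-D3(BJ)/def2-SVP, the saddle point's and those of the minima on both sides, the barrier in enthalpy above the minimum at the reactant end of the path in the gas phase comes to 12.1 kcal/mol at B3LYP-D3(BJ)/def2-SVP, 15.6 kcal/mol at B3LYP/6-31G(d), 22.8 kcal/mol at ωB97M-V/def2-TZVP, 23.0 kcal/mol at ωB97X-D/def2-TZVP and 16.3 kcal/mol at B3LYP-D3(BJ)/def2-TZVP. The blind forecast of 20.0 kcal/mol for the barrier in enthalpy above the minimum at the reactant end of the path at B3LYP-D3(BJ)/def2-TZVP//B3LYP-D3(BJ)/def2-SVP in the gas phase was 3.7 kcal/mol too high.

Next we turn to the new bond, beginning from its finished form, where we read C5-N6 measuring 1.48 Å at the product end of the path. The optimised structure of the saddle point has C5-N6 measuring 2.37 Å at the transition state. The forecast of 2.25 Å for C5-N6 was 0.12 Å too short, which counts as a hit.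

The bond that breaks starts out as C9-S7 measuring 1.88 Å at the reactant end of the path. Then we meet C9-S7 measuring 2.40 Å at the transition state. The forecast of 2.40 Å for C9-S7 was exactly right, which counts as a hit.

That leaves the look of the transition state, and for this we need electrons on the board as well as distances. Here by bond order is meant the Wiberg bond order in the IAO basis, by charge the IAO charge, at B3LYP-D3(BJ)/def2-SVP. Beside each other we write S7 with a charge of 0.88 e at the reactant end of the path, then S7 with a charge of 0.59 e at the transition state. For the nitrogen we write N6 with a charge of -0.95 e at the reactant end of the path, then N6 with a charge of -0.83 e at the transition state.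

The two bonds drawn as forming and breaking appear as C5-N6 with a bond order of 0.26 and C9-S7 with a bond order of 0.41. Within the allyl chain we find C4-C9 with a bond order of 1.40 and C5-C4 with a bond order of 1.57. The path has a single stage. Bond by bond, C5-N6 has made 26% of its change in bond order at the transition state, and C9-S7 has made 52% of its change in bond order. On average the two forming and breaking bonds stand at 39% of their change in bond order.

Now the position of the saddle point along the path. The blind forecast that the transition state would be central does not hold: the saddle point is early.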